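On seeing `[CH3:3][CH2:5][C:2](N)(O)[O:9][C:7](C)=O`, the forecaster pictured a ring of six reacting atoms in which one hydrogen would travel across while the skeleton falls apart. The drawn structures fix what has to happen. H3 sits on the terminal carbon C3 of the ethyl group. That group is joined through C5 to C2, the carbon that bears the amino group, the hydroxyl group and the acetoxy oxygen O9. O9 in turn is bonded to the acyl carbon C7. In the products `N[C:2](=[O:9])O`, `[CH2:3]=[CH2:5]` and `C[CH:7]=O`, C3-H3 breaks, C7-H3 forms, C2-C5 breaks and C7-O9 breaks. C5-C3 rises to a double bond, and C2-O9 rises to a double bond.

The forecaster reasoned that the hydrogen would have to be handed to a carbonyl carbon, which it thought a poor acceptor compared with an oxygen atom. It reasoned that many bonds would reorganize within one step, so the barrier should lie above that of an ordinary ester pyrolysis. The forecaster assumed that the lone pairs of the amino and hydroxyl groups on C2 would assist the departure of the C5 fragment. For the geometry, C3-H3 was expected to be stretched but still intact, as the forecaster thought typical of a hydrogen transfer in a cyclic arrangement of six atoms. The forecaster judged that C7-O9 should be strongly elongated while the acyl carbon changes into an aldehyde carbon. The forecaster argued that breaking and forming would be balanced and spread over many centres, so the transition state should be central.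

The geometry comes next. At the start of the path the calculation gives a C3-H3 distance of 1.10 Å at the reactant end of the path, a C2-C5 distance of 1.53 Å and a C7-O9 distance of 1.34 Å. The saddle point shows lengths of 1.28 Å for C7-H3 and 1.44 Å for C3-H3 and 2.27 Å for C2-C5 and 1.57 Å for C7-O9 at the transition state. How far each bond has gone is a matter of bond orders; charges are IAO charges and bond orders are Wiberg bond orders in the IAO basis. For the hydrogen in transit the calculation gives C3-H3 with a bond order of 0.37 at the transition state and C7-H3 with a bond order of 0.52, and at the transition state, C3-H3 and C7-H3 are about equally far along. In the heavy-atom skeleton the calculation finds C2-C5 with a bond order of 0.31 at the transition state and C7-O9 with a bond order of 0.67. According to the calculation, C2-C5 has made 67% of its change in bond order, whereas C7-O9 has made 41% of its change in bond order. The two bonds that become double bonds appear as C5-C3 with a bond order of 1.48 and C2-O9 with a bond order of 1.25. Over the whole ring, the four forming and breaking bonds have made 57% of their change in bond order on average, and the calculation assigns a synchronicity of 0.91 at the transition state. As for the course of the path, along the path the bonds change in one stage.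

The question of height remains. Here energies are given in electronic energy at B3LYP-D3(BJ)/def2-SVP in the gas phase, unless something else is named, and a barrier is counted from the minimum at the reactant end of the path. The calculation gives a barrier of 80.5 kcal/mol in electronic energy above the minimum at the reactant end of the path at B3LYP-D3(BJ)/def2-SVP in the gas phase. For the fragmentation as a whole it gives a reaction energy of 26.2 kcal/mol in electronic energy between the minima at the two ends of the path at B3LYP-D3(BJ)/def2-SVP in the gas phase.

The guesses can now be taken one by one. On the height of the climb, the blind forecast of 52.0 kcal/mol for the barrier in electronic energy above the minimum at the reactant end of the path at B3LYP-D3(BJ)/def2-SVP in the gas phase came out 28.5 kcal/mol too low. On the bond that releases the hydrogen, the blind forecast of 1.38 Å for C3-H3 at the transition state came out 0.06 Å too short, which counts as a hit. On the acyl carbon-oxygen bond, the forecast of 1.90 Å for C7-O9 came out 0.33 Å too long. On the place of the saddle point along the path, the blind forecast that the transition state would be central holds: this is a central transition state. For steps much like this one the more reliable ωB97M-V/def2-TZVP puts the barrier about 8 kcal/mol higher than B3LYP-D3(BJ)/def2-SVP does, which would make it about 88 kcal/mol for this step.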